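`N[C:3]1=[CH:4]N[C:9](=O)[O:1]C1`

An amino group sits on C3, C4 carries one hydrogen and the ring nitrogen, and C9 is a carbonyl carbon between that nitrogen and O1: `N[C:3]1=[CH:4]N[C:9](=O)[O:1]C1>>N[C:3]1([CH:4]2N[C:9]2=O)C[O:1]1`. What changes in this step is this: a carbon-carbon bond forms, a carbon-oxygen bond forms, a carbon-oxygen bond breaks and a carbon-carbon double bond becomes a single bond; the class of this step holds steps that start from one molecule, taken from a public data set and computed anew, that share one pattern of such changes with it. The class takes in which changing bonds share an atom and leaves out all else in a structure; in size the members go up to 10 non-hydrogen atoms.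

The reactant is a six-membered ring with one carbon-carbon double bond, C3-C4, and a cyclic carbamate unit made of the ring nitrogen, C9 with its carbonyl oxygen, and O1. A ring methylene links O1 back to C3, and the ring nitrogen bears a hydrogen. In the step C9-O1 breaks, C4-C9 forms, C3-O1 forms, and C3-C4 drops to a single bond. At the saddle point the reacting atoms C3, C4, C9 and O1 form a ring of four atoms. The product holds two new three-membered rings, joined by C3-C4. One is made of O1, C3 and the methylene carbon; the other of C4, C9 and the nitrogen, with the carbonyl oxygen on C9. C3 now bears the amino group, O1, the methylene carbon and C4, while C4 bears its hydrogen, the nitrogen, C9 and C3.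

The geometries come from B3LYP-D3(BJ)/def2-SVP; the barriers, electronic energies in the gas phase, count from the minimum at the reactant end of the path. 94.2 kcal/mol at M06-2X/def2-TZVP, 90.9 kcal/mol at ωB97M-V/def2-TZVP: this step's barrier moves by -3.3 kcal/mol between the two. Its class, 125 steps computed alike, has a median of -2.7 kcal/mol for that change, with eight of ten from -3.8 kcal/mol to -1.8 kcal/mol: this step lies inside that span. For a next step computed alike expect the barrier at ωB97M-V/def2-TZVP within 1.1 kcal/mol of its barrier at M06-2X/def2-TZVP plus the class's median: in the class itself that held for eight of ten or more of the steps. On this step itself the barrier at M06-2X/def2-TZVP lies 3.3 kcal/mol from the one at ωB97M-V/def2-TZVP; the median added brings it to 91.5 kcal/mol, 0.6 kcal/mol away: within the allowance. This step is itself among the 125 steps counted.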